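The question: what barrier and what transition state belong to the step `O=[S:10]1(=O)[CH2:7][CH:6]=[CH:5][CH:3]=[C:4](Oc2ccccc2)[CH2:2]1>>O=[S:10]=O.c1ccc(O[C:4](/[CH:3]=[CH:5]\[CH:6]=[CH2:7])=[CH2:2])cc1`?

The forecaster could see the structures, the bonds that change, the level and the medium; it could see no number of the calculation. The step drawn here, read from left to right, is a cheletropic loss of sulfur dioxide from a 2,7-dihydrothiepine 1,1-dioxide to a hexa-1,3,5-triene whose middle double bond is cis along the chain. The ring of the reactant holds seven atoms: S10, C2, C4, C3, C5, C6 and C7. S10 carries two oxygen atoms as well as the ring carbons C2 and C7, and a phenoxy group stands on C4. Both C7-S10 and C2-S10 break, so sulfur dioxide leaves and the ring opens to a chain. In the drawn structures C3-C4 and C6-C5 drop to single bonds, while C7-C6, C5-C3 and C4-C2 rise to double bonds. The bond from C4 to the phenoxy oxygen stays as drawn.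

A forecast from these drawings would have to name a barrier, a length for each breaking bond and the position of the transition state on the path. The forecaster assumed that the phenoxy group would take no part in the bonding. The forecaster mistakenly thought that this group, which is a π donor and not a π acceptor, would stabilise the electron density developing on the neighbouring carbons by conjugation. It reasoned from this premise that the barrier would be slightly lowered against the parent ring. It also reasoned that the transition state would have to twist the ring to let the orbitals on C2 and C7 combine with the sulfur lone pair. The forecaster judged the height of the barrier from these two effects. The forecaster expected a fairly symmetric transition state since the two breaking bonds should behave alike. The phenoxy group should break that symmetry only slightly. It expected C2-S10 next to the substituted carbon to stretch a little more than C7-S10. The forecaster pictured both bonds stretched beyond a normal carbon-sulfur single bond. The forecaster inferred from this stretch, from the cooperative cleavage and from a triene of modest stabilisation that the transition state would be central.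

Energy comes first. Energies are given in electronic energy at M06-2X/def2-TZVP//B3LYP-D3(BJ)/def2-SVP in the gas phase, unless something else is named, and a barrier is counted from the reactant at its lowest located minimum. For the two ends of the step, the calculation has a reaction energy in electronic energy between the separate, relaxed molecules of the two sides at M06-2X/def2-TZVP//B3LYP-D3(BJ)/def2-SVP in the gas phase that comes to 20.6 kcal/mol. The climb itself comes out as a 31.2 kcal/mol barrier in electronic energy above the reactant at its lowest located minimum at M06-2X/def2-TZVP//B3LYP-D3(BJ)/def2-SVP in the gas phase. The blind forecast of 31.0 kcal/mol for the barrier in electronic energy above the reactant at its lowest located minimum at M06-2X/def2-TZVP//B3LYP-D3(BJ)/def2-SVP in the gas phase was 0.2 kcal/mol too low, which counts as a hit.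

The geometry of the two breaking bonds is next. On the side of the sulfur that faces the chain end C7, the path has C7-S10 measuring 1.84 Å at the reactant end of the path and then C7-S10 measuring 2.52 Å at the transition state. The forecast of 2.32 Å for C7-S10 was 0.20 Å too short. On the side of C2, the path has C2-S10 measuring 1.85 Å at the reactant end of the path and then C2-S10 measuring 2.10 Å at the transition state. The forecast of 2.38 Å for C2-S10 was 0.28 Å too long. The guess that C2-S10 would stretch more than C7-S10 did not hold, and the transition state is less symmetric than forecast.

The electronic picture of the same point needs one definition: by bond order is meant the Wiberg bond order in the IAO basis, by charge the IAO charge, at B3LYP-D3(BJ)/def2-SVP. The breaking bonds show a C7-S10 bond order of 0.21 at the transition state and a C2-S10 bond order of 0.46. Along the carbon chain the optimised structure has a C7-C6 bond order of 1.58, a C5-C3 bond order of 1.52 and a C4-C2 bond order of 1.28, beside a C6-C5 bond order of 1.31 and a C3-C4 bond order of 1.30. Sulfur has a charge of 1.90 e on S10 at the reactant end of the path and then a charge of 1.48 e on S10 at the transition state. The carbon C7 has a charge of -0.44 e on C7 at the reactant end of the path and then a charge of -0.29 e on C7 at the transition state. The carbon C2 has a charge of -0.47 e on C2 at the reactant end of the path and then a charge of -0.42 e on C2 at the transition state.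

There remains the position of the transition state on the path. C7-S10 has made 73% of its change in bond order, while C2-S10 has made 43% of its change in bond order. C7-S10 is further along than C2-S10 at the transition state. The two breaking bonds have made 58% of their change in bond order on average at the transition state. The blind forecast that the transition state would be central holds: the transition state is central.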